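`[N-:2]=[N+:3]=[O:8].COC(OC)[CH:5]=[C:6](C)C>>COC(OC)[C@H:5]1[O:8][N:3]=[N:2][C:6]1(C)C`

`[N-:2]=[N+:3]=[O:8].C[C:6](C)=[CH:5]Oc1ccccc1>>C[C:6]1(C)[N:2]=[N:3][O:8][C@H:5]1Oc1ccccc1`

Read from left to right, both reactions drawn here are of one class: each is a 1,3-dipolar cycloaddition of nitrous oxide to an alkene.

The single change between the two structures is the group on C5: the dimethoxymethyl member carries a dimethoxymethyl group there, and the phenoxy member carries a phenoxy group. In the dimethoxymethyl member, C5 is joined to a carbon that bears one hydrogen and two methoxy groups. In the phenoxy member, C5 is joined to an oxygen that bears a phenyl ring. Everything else is shared. Nitrous oxide is a chain of three atoms, N2, N3 and O8, drawn with a positive charge on N3 and a negative charge on N2. The alkene has its double bond between C5 and C6; C5 also holds one hydrogen, and C6 holds two methyl groups. Two bonds form in each reaction: O8-C5 and N2-C6. C5-C6 drops to a single bond, and O8-N3 drops to a single bond. The changed group sits directly on C5, an atom that takes one of the new bonds. Each product is a ring of five atoms, C5, O8, N3, N2 and C6, with a double bond between N2 and N3. C6 keeps its two methyl groups, and C5 keeps its hydrogen and the changed group, outside the ring.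

At 1.0 kcal/mol or less a gap counts as too close to call; both media are asked on one set of geometries, optimised in the gas phase; the numbers compared are electronic energies at B3LYP-D3(BJ)/def2-SVP; a barrier means, for both members, the height above the separated molecules.

For the dimethoxymethyl member the barrier in the gas phase is 23.2 kcal/mol, for the phenoxy member it is 21.7 kcal/mol: the two lie 1.5 kcal/mol apart, and the phenoxy member has the lower barrier.

In a conductor-like polarizable continuum model of acetonitrile, the dimethoxymethyl member has a barrier of 23.3 kcal/mol and the phenoxy member one of 21.8 kcal/mol; between the two lies a gap of 1.5 kcal/mol, the phenoxy member being the lower.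

Set against the gas phase, the conductor-like model of acetonitrile moves the dimethoxymethyl member's barrier by +0.1 kcal/mol and the phenoxy member's by +0.1 kcal/mol: taken as the phenoxy member's barrier less the dimethoxymethyl member's, the gap is -1.5 kcal/mol before the change and after, no move to the tenth.

With 107 pairs of 124 reactions of this class counted, 0.4 kcal/mol is the median size of a barrier's move and 0.5 kcal/mol that of a gap's; eight of ten gaps move by 1.0 kcal/mol or less; counted over the 56 pairs whose gap is called in the gas phase: the same order in the conductor-like model of acetonitrile in 54, the other order in none, too close to call in 2; this pair is one of those counted.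

Should a further pair of this class come up, carry the gap over from the gas phase to the conductor-like model of acetonitrile unchanged and allow 1.0 kcal/mol, which covers eight cases of ten; a single barrier moves no further here than a gap: 0.4 kcal/mol in the median against 0.5 kcal/mol; what is counted is how the change of medium carries through a pair, not the error of the continuum model.

With 0.0 kcal/mol, the move of this pair's gap lies within the 1.0 kcal/mol that eight of ten keep; the order of the two holds, with the phenoxy member the lower in the gas phase as in the conductor-like model of acetonitrile.

How often such an estimate holds was counted on some computed cases of the class; for further cases it may hold less often.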